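`C[N+:1](C)([CH2:9][CH3:7])[CH-:5]c1ccc(F)cc1`

The nitrogen N1 carries a formal positive charge, two methyl groups, an ethyl group attached through C9, and the carbon C5. C5 has a formal negative charge, one hydrogen and a phenyl ring with a fluorine para to it. C7 is the end carbon of the ethyl group, and H7 is one of its three hydrogens.

What do these groups do to one another? The step as drawn is `C[N+:1](C)([CH2:9][CH3:7])[CH-:5]c1ccc(F)cc1>>[CH2:7]=[CH2:9].C[N:1](C)[CH2:5]c1ccc(F)cc1`. The step drawn here, read from left to right, is an alpha',beta elimination of a free ammonium ylide over five centres, the ylide carbon taking the beta hydrogen, giving an alkene and a tertiary amine. H7-C5 forms, H7-C7 breaks and C9-N1 breaks, while C7-C9 rises to a double bond.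

How high should the barrier be? The forecaster reasoned that the hydrogen on C7 would not be acidic on its own. It reasoned that the carbanion at C5 would be a weaker base, spread as it would be into the aromatic ring. The forecaster argued that the positive charge on N1 would still make the C7 hydrogens more acidic and the C9-N1 bond easier to break. The forecaster assumed that no discrete primary carbanion would form.

How much energy should the step release? The forecaster pictured the ylide as a high-energy species. It reasoned that collapse to a neutral amine and a neutral alkene should pay off strongly in energy. It expected the benzylic and fluoroaryl stabilisation of the carbanion to temper this release.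

Barriers are counted from the reactant at its lowest located minimum; unless something else is named they are given in electronic energy, in the gas phase, at ωB97M-V/def2-TZVP//B3LYP-D3(BJ)/def2-SVP. The calculation finds a barrier in electronic energy above the reactant at its lowest located minimum at ωB97M-V/def2-TZVP//B3LYP-D3(BJ)/def2-SVP in the gas phase that comes to 17.4 kcal/mol. As to the height of the climb, the blind forecast of 25.0 kcal/mol for the barrier in electronic energy above the reactant at its lowest located minimum at ωB97M-V/def2-TZVP//B3LYP-D3(BJ)/def2-SVP in the gas phase was 7.6 kcal/mol too high.

Does that number depend on the method? On the geometries optimised at B3LYP-D3(BJ)/def2-SVP, the saddle point's and those of the minima on both sides, the barrier in electronic energy above the reactant at its lowest located minimum in the gas phase comes to 7.5 kcal/mol at B3LYP-D3(BJ)/def2-SVP, 7.9 kcal/mol at B3LYP/6-31G(d), 16.7 kcal/mol at M06-2X/def2-TZVP, 15.5 kcal/mol at ωB97X-D/6-311+G(d,p) and 17.4 kcal/mol at ωB97M-V/def2-TZVP. Each of the other methods can be set against the one that made the geometries. Going from B3LYP-D3(BJ)/def2-SVP to B3LYP/6-31G(d)//B3LYP-D3(BJ)/def2-SVP, in electronic energy in the gas phase, moves the barrier, counted from the reactant at its lowest located minimum, by 0.4 kcal/mol, which counts as about the same. Next, going from B3LYP-D3(BJ)/def2-SVP to M06-2X/def2-TZVP//B3LYP-D3(BJ)/def2-SVP, in electronic energy in the gas phase, raises the barrier, counted from the reactant at its lowest located minimum, by 9.2 kcal/mol. Then, going from B3LYP-D3(BJ)/def2-SVP to ωB97X-D/6-311+G(d,p)//B3LYP-D3(BJ)/def2-SVP, in electronic energy in the gas phase, raises the barrier, counted from the reactant at its lowest located minimum, by 8.0 kcal/mol.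

What does a surrounding continuum do to the same saddle point? Four settings answer this. Going from the gas phase to a conductor-like polarizable continuum model of acetonitrile at B3LYP-D3(BJ)/def2-SVP, in electronic energy, raises the barrier, counted from the reactant at its lowest located minimum, by 7.5 kcal/mol. With the second model of that solvent, going from the gas phase to the SMD (solvation model based on density) continuum model of acetonitrile at B3LYP-D3(BJ)/def2-SVP, in electronic energy, raises the barrier, counted from the reactant at its lowest located minimum, by 9.2 kcal/mol. For the other solvent, going from the gas phase to a conductor-like polarizable continuum model of toluene at B3LYP-D3(BJ)/def2-SVP, in electronic energy, raises the barrier, counted from the reactant at its lowest located minimum, by 4.0 kcal/mol. And with its second model, going from the gas phase to the SMD (solvation model based on density) continuum model of toluene at B3LYP-D3(BJ)/def2-SVP, in electronic energy, raises the barrier, counted from the reactant at its lowest located minimum, by 4.2 kcal/mol.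

Where does the step lead? The step has a -34.8 kcal/mol reaction energy in electronic energy between the minima at the two ends of the path at ωB97M-V/def2-TZVP//B3LYP-D3(BJ)/def2-SVP in the gas phase. It also has a -33.6 kcal/mol reaction energy in electronic energy between the minima at the two ends of the path at B3LYP-D3(BJ)/def2-SVP in the gas phase. The separated molecules have a -30.5 kcal/mol reaction energy in electronic energy between the separate, relaxed molecules of the two sides at ωB97M-V/def2-TZVP//B3LYP-D3(BJ)/def2-SVP in the gas phase. The blind forecast of -38.0 kcal/mol for the reaction energy in electronic energy between the separate, relaxed molecules of the two sides at ωB97M-V/def2-TZVP//B3LYP-D3(BJ)/def2-SVP in the gas phase was 7.5 kcal/mol too low.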